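`CO[C@@H:5]1[CH:2]=[C:7](c2ccccn2)[C:4]1=O>>CO/[CH:5]=[CH:2]/[C:7](c1ccccn1)=[C:4]=O`

`CO[C@H:5]1[CH:2]=[C:7](C(=O)N(C)C)[C:4]1=O>>CO/[CH:5]=[CH:2]/[C:7](C(=O)N(C)C)=[C:4]=O`

One class holds both reactions shown: taken from left to right as drawn, either one is an electrocyclic ring opening of a cyclobutenone to a vinylketene.

One group separates the two structures: the 2-pyridyl member carries a 2-pyridyl ring on C7, and the dimethylcarbamoyl member carries a dimethylcarbamoyl group on that atom. The 2-pyridyl ring is bound through the ring carbon next to its nitrogen; the dimethylcarbamoyl group is bound through its carbonyl carbon, which also bears the dimethylamino nitrogen. On the left-hand side of each reaction stands a four-membered carbon ring holding a ketone and a methoxy group. The ring atoms run C4, C5, C2, C7: C4 is the carbonyl carbon, C5 bears the methoxy group and one hydrogen, and C2 is doubly bonded to C7. On the right-hand side stands an open chain, with the methoxy group on C5 at one end and the oxygen on C4 at the other. In both members C4-C5 breaks and the ring is gone. No new pair of atoms is joined. C2-C5 rises to a double bond, C7-C2 drops to a single bond and C4-C7 rises to a double bond. C7, C4 and the oxygen on C4 make up the ketene unit. The changed group sits on C7 on both sides, on an atom whose bonds change: C7 is a ring atom bonded to C2 and C4 on the left-hand side and a chain atom bonded to C2 and C4 on the right-hand side.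

What is compared throughout is the reaction energy at B3LYP-D3(BJ)/def2-SVP in the gas phase; structures are not part of the comparison: reactants and products are those of B3LYP-D3(BJ)/def2-SVP, and so are the harmonic frequencies; right-hand side less left-hand side, taken between the reactant and the product, each at its lowest located minimum: that is either member's reaction energy; which member has the lower, that is the more negative, reaction energy is said only for differences above 1.0 kcal/mol; in the zero-point-corrected energy each molecule's electronic energy is raised by the zero-point energy of its harmonic vibrations.

For the reaction energy in electronic energy the calculation returns -6.8 kcal/mol for the 2-pyridyl member and -8.3 kcal/mol for the dimethylcarbamoyl member; the dimethylcarbamoyl member's reaction energy is the lower of the two, by 1.5 kcal/mol.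

The 2-pyridyl member's reaction energy in the zero-point-corrected energy amounts to -7.3 kcal/mol, the dimethylcarbamoyl member's to -8.8 kcal/mol, so that the dimethylcarbamoyl member lies 1.5 kcal/mol lower.

The difference, the dimethylcarbamoyl member's reaction energy less the 2-pyridyl member's, is what a formal exchange would cost or give: the dimethylcarbamoyl member's reaction forwards together with the 2-pyridyl member's backwards.

As the kind of energy changes, the 2-pyridyl member's reaction energy shifts by -0.5 kcal/mol, the dimethylcarbamoyl member's by -0.5 kcal/mol; the difference is -1.5 kcal/mol both times: unchanged to the tenth.

Within the class (275 counted pairs from 256 reactions), 0.2 kcal/mol is the median size of a difference's change, 1.1 kcal/mol that of a reaction energy's shift; in eight pairs out of ten the change is 0.4 kcal/mol or less; for the 198 pairs that can be ranked in electronic energy, the ranking in the zero-point-corrected energy is the same in 193, reversed in none and too close to call in 5; this pair is part of that count.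

If the pair is a new one of this class, the difference in electronic energy serves as the estimate in the zero-point-corrected energy, to within 0.4 kcal/mol eight times out of ten; the lower member stays the lower in 193 of 198 pairs that can be ranked; single reaction energies are shifted at least twice as much, 1.1 kcal/mol against 0.2 kcal/mol in the median; whether the harmonic treatment is right in itself, these counts do not say.

The rule holds exactly here: the difference is the same to the tenth at both settings; and the dimethylcarbamoyl member keeps the lower reaction energy from electronic energy to the zero-point-corrected energy.

How often such an estimate holds was counted on some computed cases of the class; for further cases it may hold less often.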